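Look at the molecule before anything else: `C[NH:7][CH2:4][C:9](=[O:2])[CH2:6]C`. The carbonyl carbon C9 carries the oxygen O2 and has two carbon neighbours. One is C6, the methylene of an ethyl group. The other is C4, a methylene that is bonded to the nitrogen N7. That nitrogen bears a methyl group and the hydrogen H7.

What has to happen? The products are `[C-:9]#[O+:2]`, `[CH2:4]=[N:7]C` and `C[CH3:6]`. C6-C9 breaks and C4-C9 breaks, so C9 leaves with O2 alone. N7-H7 breaks and C6-H7 forms, so the hydrogen ends up on the ethyl carbon. C4-N7 rises to a double bond, and C9-O2 rises to a triple bond. Five of the six named atoms form a ring at the transition state, and O2 stands outside it.

How would you guess the course of this from the drawing alone? A forecaster who saw only the structures tried it. The forecaster reasoned that the lone pair on nitrogen pushes toward C4 as the bond from C4 to the carbonyl carbon loosens. It reasoned that the hydrogen transfer would be coupled to that loosening. The bond from the ethyl carbon to the carbonyl carbon was expected to let go afterwards, because the forecaster thought the carbonyl carbon would become a good leaving fragment only once it had begun to take on its triple-bond character. From this the forecaster expected one transition state on a path with two discernible stages. It reasoned that nothing would help the second stage until the first had come along, so the transition state should lie about midway. As for the height, the forecaster argued that breaking three bonds in one thermal step should cost a great deal.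

Now follow the path. Two conventions come beforehand. On energies, the level is B3LYP-D3(BJ)/def2-SVP in the gas phase and the energies are given in electronic energy, unless something else is named; a barrier is counted from the minimum at the reactant end of the path. On bonds, by bond order is meant the Wiberg bond order in the IAO basis, by charge the IAO charge.

Where do the four bonds around the ring stand on the way up? Keep your eye on the two carbon-carbon bonds at C9 and on the hydrogen: at 25% of the stretch of the path in which the bonds change the electronic energy at B3LYP-D3(BJ)/def2-SVP in the gas phase is 56.7 kcal/mol above the minimum at the reactant end of the path, with C6-H7 at 1.96 Å (bond order 0.04), C6-C9 at 2.08 Å (0.69), N7-H7 at 1.02 Å (0.85), C4-C9 at 1.79 Å (0.78).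

Next you want the top of the climb. In the calculation, the transition state lies at 55% of the stretch of the path in which the bonds change. The climb to it comes out as an 81.1 kcal/mol barrier in electronic energy above the minimum at the reactant end of the path at B3LYP-D3(BJ)/def2-SVP in the gas phase. A second functional on the same geometry gives an 85.7 kcal/mol barrier in electronic energy above the minimum at the reactant end of the path at ωB97M-V/def2-TZVP//B3LYP-D3(BJ)/def2-SVP in the gas phase. On the height, then, the blind forecast of 75.0 kcal/mol for the barrier in electronic energy above the minimum at the reactant end of the path at B3LYP-D3(BJ)/def2-SVP in the gas phase came out 6.1 kcal/mol too low. The blind forecast that the transition state would be central holds: judged by how far the bond changes have come, the transition state is central.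

What about H7, which sits between its old partner and its new one? The calculation finds that along the path N7-H7 and C6-H7 change together.

Now go past the top and look at the same four bonds again, asking where the hydrogen is and what still ties C9 to its neighbours: at 76% of the stretch of the path in which the bonds change the electronic energy at B3LYP-D3(BJ)/def2-SVP in the gas phase is 59.7 kcal/mol above the minimum at the reactant end of the path, with C6-H7 at 1.11 Å (bond order 0.84), C6-C9 at 2.46 Å (0.06), N7-H7 at 1.70 Å (0.09), C4-C9 at 2.19 Å (0.18).

Which of the two carbon-carbon bonds goes first? Concerning that sequence, the blind forecast that C4-C9 would change before C6-C9 along the path has the numbers leaning against it: they put C6-C9 ahead, though not by enough on every measure for a firm call. And for the form of the path as a whole, the forecast that the path would run in two stages does not hold: the path has a single stage.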